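`CC[n:7]1[n:4][n:2][c:3](-c2ccccc2)[n:6]1`

Which of the bonds C3-N2, N7-N4, C3-N6 and N4-N2 have to be broken, and which have to be made stronger, in `CC[n:7]1[n:4][n:2][c:3](-c2ccccc2)[n:6]1>>CC[N-:7][N+:6]#[C:3]c1ccccc1.[N:4]#[N:2]`? The step drawn here, read from left to right, is a loss of dinitrogen from a 2,5-disubstituted tetrazole to a nitrile imine.

How many bonds are lost? Two bonds break, C3-N2 and N7-N4, and both are ring bonds of the reactant `CC[n:7]1[n:4][n:2][c:3](-c2ccccc2)[n:6]1`. No new bond forms between atoms that were apart in the reactant. The other two bonds on the list stay in place and change in order. C3-N6 is a ring bond in the reactant and is drawn as a triple bond in `CC[N-][N+]#Cc1ccccc1`. N4-N2 is also a ring bond in the reactant and is drawn as the triple bond of `N#N`.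

How are these atoms linked in the reactant? Going round the five-membered ring from N7, the atoms are N4, N2, C3 and N6, and N6 is bonded back to N7. The ring therefore holds four nitrogens and one carbon. C3 has N2 and N6 as its ring neighbours, and N4 has N7 and N2.

Which groups sit on the reacting atoms? N7 carries an ethyl group, bonded through its methylene carbon. C3 carries a phenyl group, bonded directly through a carbon of the benzene ring. N2, N4 and N6 carry no substituent and no hydrogen. Each of the two groups stays on its own atom on both sides of the arrow.

What becomes of the ring? N2 and N4 leave as a pair, bonded only to each other, in a neutral molecule of two atoms. The atoms that stay behind, C3, N6 and N7, form an open chain with N6 in the middle. The phenyl group stands at the C3 end of that chain and the ethyl group at the N7 end.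

Where do the formal charges stand? The reactant is drawn with none. In the open-chain product, N7 bears a negative charge and N6 a positive charge, and the molecule as a whole is neutral. N7 there has two neighbours, N6 and the methylene carbon of the ethyl group. C3 also has two neighbours, N6 and the phenyl carbon.

A bond's progress is the share made of its change in Wiberg bond order from end to end of the path; the energies, electronic, in the gas phase, at B3LYP-D3(BJ)/def2-SVP, count from the minimum at the reactant end of the path. The barrier comes to 44.2 kcal/mol, the reaction energy to +25.6 kcal/mol. The saddle point in numbers: C3-N2 1.83 Å (bond order 0.50) and N7-N4 2.15 Å (bond order 0.33).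

The 74 steps of its class, computed alike, have a median of 68% for how far the two breaking bonds have come at the saddle point, and eight of ten lie between 67% and 71%; here it is 69% on the mean: this step lies inside that span. These steps split at their median reaction energy, +20.4 kcal/mol: the less uphill half has its saddle points at a median of 68%, the other half at 69%: within a point of each other: in this class the two halves do not part; this step is of the more uphill half. Beside two other classes computed alike, from the most downhill on, each with its median reaction energy and the median of how far the bonds have come at its saddle points: 166 steps of the kind a 1,3-dipolar cycloaddition of a nitrile ylide to an alkene: -61.9 kcal/mol, 23%; 299 steps of the kind a 1,3-dipolar cycloaddition of a sulfine (a thiocarbonyl oxide) to an alkene: -30.6 kcal/mol, 37%; this step's own class, 74 steps: +20.4 kcal/mol, 68%. A next step of this step's class has 3 points to allow for around the class's median: eight of ten or more of its steps keep within that. At the more reliable ωB97M-V/def2-TZVP the median reaction energy for the 1,3-dipolar cycloaddition of a nitrile ylide to an alkene would be about -70 kcal/mol in place of -61.9 kcal/mol. At ωB97M-V/def2-TZVP the median reaction energy for the 1,3-dipolar cycloaddition of a sulfine to an alkene would be about -27 kcal/mol in place of -30.6 kcal/mol.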